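Frontier orbital energies are where I start with this reaction: `CO/[CH:7]=[CH:3]/[CH:8]=[CH2:4].C[C:6](C(=O)C(F)(F)F)=[CH2:9]>>CO[C@@H:7]1[CH:3]=[CH:8][CH2:4][C@:6](C)(C(=O)C(F)(F)F)[CH2:9]1`. Partner A is `[CH2:4]=[CH:8]/[CH:3]=[CH:7]/OC`, which bears C3, C4, C7 and C8, and partner B is `[CH2:9]=[C:6](C)C(=O)C(F)(F)F`, which bears C6 and C9. For all the figures that come, energies are given in electronic energy at B3LYP-D3(BJ)/def2-SVP in the gas phase and a barrier is counted from the separated molecules, unless something else is named. In the calculation, partner A has the HOMO of partner A at -5.8 eV and the LUMO of partner A at -0.5 eV. Partner B has the HOMO of partner B at -7.8 eV and the LUMO of partner B at -2.5 eV. Which filled orbital lies closer to the empty orbital of the other partner? The gap from the HOMO of partner B to the LUMO of partner A, 7.3 eV, is larger than the gap from the HOMO of partner A to the LUMO of partner B, 3.3 eV.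

Now to the drawing. Partner A is a chain of four carbons, C4, C8, C3 and C7, with a methoxy group on C7. Partner B has its double bond between C6 and C9, and C6 carries a methyl group and a trifluoroacetyl group. C4-C6 and C7-C9 are the two new bonds, and they close a ring of six carbons. C8-C3 rises to a double bond. C4-C8, C3-C7 and C6-C9 each drop to a single bond. The step drawn here, read from left to right, is a Diels-Alder reaction.

Three things are open at this point. Do the two new bonds grow at one pace? How much charge crosses between the partners? And what does it cost to bring them into shape?

This transition state is endo, with the carbonyl of the trifluoroacetyl group s-cis to the C6-C9 double bond. By bond order is meant the Wiberg bond order in the IAO basis, by charge the IAO charge. The optimised structure has lengths of 2.41 Å for C4-C6 and 2.04 Å for C7-C9 at the transition state. Turning to the bonds being made, the bond order of C7-C9 at the transition state, 0.47, is larger than that of C4-C6, 0.26. Of the bonds already present, the structure shows a bond order of 1.37 for C6-C9 at the transition state and a bond order of 1.41 for C8-C3. How far along is each new bond? C4-C6 has made 27% of its change in bond order, and C7-C9 has made 48% of its change in bond order. On average the two forming bonds stand at 38% of their change in bond order, and this is an early transition state. Along the path C4-C6 lags behind C7-C9, and along the path the bonds change in one stage.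

On the charge question, partner A has given up 0.16 e of charge at the transition state, and partner B has taken up 0.16 e of charge at the transition state.

Now for the cost. The bill for bending starts with 21.8 kcal/mol of electronic energy to distort partner A into its transition-state shape at B3LYP-D3(BJ)/def2-SVP in the gas phase. Partner B needs 14.2 kcal/mol of electronic energy to distort partner B into its transition-state shape at B3LYP-D3(BJ)/def2-SVP in the gas phase. Against that stands an electronic interaction energy of -24.9 kcal/mol between the two distorted partners at the transition state at B3LYP-D3(BJ)/def2-SVP in the gas phase.

How high is the step, then? The calculation arrives at a barrier of 11.0 kcal/mol at B3LYP-D3(BJ)/def2-SVP in the gas phase, in electronic energy, above the separated molecules. And where does the step end? It closes with a -40.1 kcal/mol reaction energy at B3LYP-D3(BJ)/def2-SVP in the gas phase, in electronic energy, between the separate, relaxed molecules of the two sides. On the same geometries the more reliable ωB97M-V/def2-TZVP gives this step a barrier of 18.2 kcal/mol.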